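In `C/[CH:9]=N/O.O=[C:8]=[NH:6]>>C/[C:9](=N/O)[NH:6][CH:8]=O`, what does it take to make C8-H9 and N6-C9 and to break C9-H9, and how far is the barrier of such a step corrected?

In this step a carbon-hydrogen bond forms, a carbon-nitrogen bond forms, a carbon-hydrogen bond breaks and a carbon-nitrogen double bond becomes a single bond; the steps of its class, steps that start from two molecules, taken from a public data set and computed anew, all share this pattern of bonds between the same elements. Membership goes by the changing bonds and by which of them share an atom, not by what else the molecules bear; the largest member has 9 non-hydrogen atoms. Let us take your bonds one at a time, beginning with the two molecules that carry them. One molecule is the oxime of acetaldehyde. Its carbon C9 carries a methyl group and the hydrogen H9, and it is double-bonded to a nitrogen that bears a hydroxyl group. The other molecule is isocyanic acid, a chain of three non-hydrogen atoms: the nitrogen N6 with its own hydrogen, double-bonded to the central carbon C8, which is double-bonded in turn to an oxygen. As drawn, C8 carries no hydrogen at all, and H9 is the one hydrogen on C9. In this single step C9-H9 breaks and C8-H9 forms, with H9 passed from one carbon to the other. In the same step N6-C9 forms, and N6-C8 drops to a single bond. At the saddle point the reacting atoms C9, H9, C8 and N6 form a ring of four atoms. In the product C9 bears N6 in place of H9, N6 bears C9, C8 and its hydrogen, and C8 bears the former H9 and its oxygen as a formyl group. In this class two molecules meet at the saddle point; level, geometries and harmonic frequencies: B3LYP-D3(BJ)/def2-SVP; ideal gases, 298.15 K, 1 atm each; barriers count from the separated molecules. To the electronic barrier are added the changes in zero-point energy and thermal enthalpy and the entropy term, which is minus the temperature times the change in entropy. This step's barrier goes from 67.1 kcal/mol in electronic energy to 77.5 kcal/mol in free energy: by +10.4 kcal/mol. Two molecules become one unit at the saddle point, so free motion turns into vibration: the entropy term alone comes to +11.6 kcal/mol. 31 steps of the class are counted: their median correction is +11.3 kcal/mol, and four of five run from +10.3 kcal/mol to +13.1 kcal/mol; this step's correction lies inside that range. For a further step of the class: its electronic barrier plus 11.3 kcal/mol, margin 1.8 kcal/mol: enough in at least four of five counted steps. Checked on this step itself: 78.4 kcal/mol from the rule, 77.5 kcal/mol from the calculation, a distance of 0.9 kcal/mol, inside the margin. B3LYP-D3(BJ)/def2-SVP puts this step's electronic barrier too low: on the same geometries ωB97M-V/def2-TZVP gives 75.0 kcal/mol.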